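We start with what the forecaster could see: the two structures, the bonds that change, the level and the medium. Every number of the calculation stayed hidden from it. Let us put the step on the board just as it stood there: `C/[N:4]=[C:6](C)/[CH:1]=[C:3](/C#N)[CH3:5]>>C[NH:4]/[C:6](C)=[CH:1]\[C:3](C#N)=[CH2:5]`. As drawn, from left to right, this step is a [1,5] sigmatropic shift of hydrogen from a methyl group, cis to the imine carbon and facing the lone pair of nitrogen, to the nitrogen of a 1-azadiene, giving a dienamine.

Let us read the drawing atom by atom. H5 sits on C5, a methyl carbon attached to C3. C3 also carries the cyano group and has a double bond to C1. C1 is joined by a single bond to C6, which carries a methyl group and has a double bond to N4. N4 carries a methyl group of its own. Moving to the right-hand side of the drawing, we see H5-C5 break and H5-N4 form. C5-C3 rises to a double bond, and C1-C6 rises to a double bond. C3-C1 drops to a single bond, and C6-N4 drops to a single bond. The cyano group stays on C3, and the methyl groups on C6 and N4 stay where they are. So one hydrogen moves from carbon to nitrogen, and the double bonds of the chain shift by one place.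

What would somebody make of this from the structures alone? The forecaster pictured a cyclic array in which the double bonds shift in concert with the hydrogen. It expected nitrogen at the receiving end to ease the shift, since its lone pair should bind the incoming hydrogen well. The forecaster reasoned that the new bond to nitrogen should be strong and that the migrating hydrogen should take on partial protonic character. It expected the cyano group on C3 to help too, since that group should draw electron density from C5 and make the hydrogens there more acidic. The forecaster thought that this group should also stabilise the negative charge building on the carbon framework as the hydrogen departs. Both features should lower the barrier, the forecaster concluded. The forecaster judged that the imine and the dienamine should lie close in energy. The forecaster reasoned that the transition state should then sit near the middle of the path. It pictured the hydrogen roughly equidistant from C5 and N4, with both partial bonds stretched. The forecaster concluded with one figure for the barrier and one length for each of the two partial bonds.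

We turn to the calculation. The level is ωB97M-V/def2-TZVP//B3LYP-D3(BJ)/def2-SVP in the gas phase, the energies are given in electronic energy and a barrier is counted from the minimum at the reactant end of the path, unless something else is named. How high is the climb from the reactant? The calculation gives a 27.7 kcal/mol barrier at ωB97M-V/def2-TZVP//B3LYP-D3(BJ)/def2-SVP in the gas phase, in electronic energy, above the minimum at the reactant end of the path. The blind forecast of 32.0 kcal/mol for the barrier in electronic energy above the minimum at the reactant end of the path at ωB97M-V/def2-TZVP//B3LYP-D3(BJ)/def2-SVP in the gas phase lies 4.3 kcal/mol over the calculated value. The step as a whole carries a 2.0 kcal/mol reaction energy at ωB97M-V/def2-TZVP//B3LYP-D3(BJ)/def2-SVP in the gas phase, in electronic energy, between the minima at the two ends of the path.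

Next comes the geometry of the saddle point, one partial bond at a time. On the side of C5, we read an H5-C5 distance of 1.10 Å at the reactant end of the path and an H5-C5 distance of 1.38 Å at the transition state. The forecast of 1.40 Å for H5-C5 is 0.02 Å longer than the calculated value and counts as a hit. On the side of N4, the optimised structures have an H5-N4 distance of 1.01 Å at the product end of the path and an H5-N4 distance of 1.32 Å at the transition state. The forecast of 1.32 Å for H5-N4 is exactly the calculated value and counts as a hit.

How far have the bonds come at the saddle point? For that question we need a measure. By bond order is meant the Wiberg bond order in the IAO basis, by charge the IAO charge, at B3LYP-D3(BJ)/def2-SVP. The two bonds to H5 show a bond order of 0.44 for H5-N4 at the transition state and a bond order of 0.45 for H5-C5. Along the chain, the calculation has a bond order of 1.27 for C5-C3 and a bond order of 1.28 for C1-C6. Beside them on the board we write a bond order of 1.45 for C3-C1 and a bond order of 1.53 for C6-N4.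

Now the charges, atom by atom. H5 carries 0.16 e on H5 at the reactant end of the path and 0.21 e on H5 at the transition state. C5 carries -0.39 e on C5 at the reactant end of the path and -0.45 e on C5 at the transition state. N4 carries -0.28 e on N4 at the reactant end of the path and -0.26 e on N4 at the transition state.

Back to the bond orders, now as progress along the path. H5-N4 has made 49% of its change in bond order, and H5-C5 has made 53% of its change in bond order. On average the two forming and breaking bonds stand at 51% of their change in bond order. H5-C5 and H5-N4 are about equally far along at the transition state. Along the path the bonds change in one stage. The blind forecast that the transition state would be central holds: the transition state is central.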